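`C/[N:8]=[CH:4]/[N-:7][N+:5]#[C:2]c1cccnc1`

A methyl group on N8 and a pyridyl group on C2 stand at the two ends of the reacting chain in `C/[N:8]=[CH:4]/[N-:7][N+:5]#[C:2]c1cccnc1>>C[n:8]1[cH:4][n:7][n:5][c:2]1-c1cccnc1`. The step drawn here, read from left to right, is a ring closure of an N-imidoyl nitrile imine to a 4H-1,2,4-triazole. The reactant `C/[N:8]=[CH:4]/[N-:7][N+:5]#[C:2]c1cccnc1` is an open chain of five atoms in the order N8, C4, N7, N5, C2, and it is neutral overall: N7 bears a formal negative charge and N5 a formal positive charge. C4 bears one hydrogen. The pyridyl group is attached to C2 through a ring carbon meta to the ring nitrogen. N8 carries a double bond to C4, and C2 a triple bond to N5, so both ends of the chain are unsaturated atoms. The product `C[n:8]1[cH:4][n:7][n:5][c:2]1-c1cccnc1` is a five-membered ring of those same five atoms. The new bond is C2-N8, which closes the ring; it is the one bond that forms, and no link between two atoms breaks as drawn. Written with alternating single and double bonds, the ring has C4-N8 as a single bond, so that bond drops to a single bond, while N7-C4 rises to a double bond and C2-N5, a triple bond in the reactant, stands as a double bond. N7 and N5, formally charged in the reactant, are formally neutral in that drawing. Throughout this class one molecule becomes another; both reaction energies are differences between the reactant and the product, each at its lowest located minimum, product side less reactant side; the geometries, the harmonic frequencies and the energies all come from one level, B3LYP-D3(BJ)/def2-SVP in the gas phase; free energies are for ideal gases at 298.15 K, each species at 1 atm. The correction of this step is +4.7 kcal/mol: its reaction energy is -52.8 kcal/mol in electronic energy and -48.1 kcal/mol in free energy. Of this correction +1.5 kcal/mol is zero-point energy and thermal enthalpy and +3.2 kcal/mol the entropy term. Over 14,077 computed steps of every class in which one molecule becomes another (up to 26 non-hydrogen atoms), 0.0 kcal/mol is the median correction, and from -1.7 kcal/mol to +2.8 kcal/mol lie four in five; so a step of no known class is estimated by its electronic reaction energy unchanged, with 2.8 kcal/mol as the margin. The 33 steps counted for this class have their median correction at +4.6 kcal/mol, and four in five of the corrections lie between +4.1 kcal/mol and +6.1 kcal/mol; this step's own correction lies inside that range. For a further step of the class: add 4.6 kcal/mol to its electronic reaction energy to obtain the one in free energy; margin 1.5 kcal/mol, as far as that range reaches from the median; the margins told here describe the correction's spread, not the reaction energy's accuracy. Here the rule by the count of molecules leaves -52.8 kcal/mol as it stands, and the calculation gives -48.1 kcal/mol: a gap of 4.7 kcal/mol, outside that rule's margin of 2.8 kcal/mol. With the class's median instead, -52.8 kcal/mol plus 4.6 kcal/mol makes -48.2 kcal/mol, 0.1 kcal/mol away from the computed -48.1 kcal/mol, inside the class's margin of 1.5 kcal/mol; the nearer estimate is the class's. On the same geometries the more reliable ωB97M-V/def2-TZVP gives this step an electronic reaction energy of -61.6 kcal/mol.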